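Student: How close can somebody come to the transition state of this formyl shift from the drawn structures alone?

A good case to test that on. Begin with what the forecaster could see. It had the reactant `C/[CH:1]=[C:3](\O)[NH:7][CH:8]=O` and the product `[H]/[N:7]=[C:3](\O)[CH:1](C)[CH:8]=O`, the list of the bonds that change, and the method that would be used. It saw no energy, no length and no bond order.

Read the structures as it did. In the reactant the formyl carbon C8 sits on N7. N7 is joined to C3, which carries the hydroxyl group, and C3 is doubly bonded to C1, the carbon with the methyl group. In the product the formyl group stands on C1. So C8-C1 forms and N7-C8 breaks. N7-C3 rises to a double bond, and C3-C1 drops to a single bond. The reacting atoms C8, N7, C3 and C1 make up a ring of four atoms at the transition state.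

Now the reasoning toward the guesses. The forecaster pictured C1 attacking the formyl carbon while the nitrogen let it go. It reasoned that a ring of four atoms would force poor overlap. It reasoned also that the moving carbon would have to be partly bonded to both ends at once, and that the conjugation of the reactant would be lost on the way. The forecaster saw no heteroatom placed to open an easier route, so it expected a high barrier. For the geometry, the forecaster expected both partial bonds to be long and of similar length. It thought that the breaking bond would be slightly the shorter of the two, since it reasoned that a nitrogen-carbon bond starts out shorter. With two partial bonds expected to be nearly equal, the forecaster judged that the saddle point would be central.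

Then the calculation. On the course of the reaction, the path runs in one stage. The geometry comes next, and the two bonds to C8 have their reference lengths: the calculation gives N7-C8 at 1.38 Å at the reactant end of the path, and it gives C8-C1 at 1.52 Å at the product end of the path. At the saddle point it finds lengths of 1.91 Å for C8-C1 and 1.62 Å for N7-C8 at the transition state.

To ask how much bonding these lengths carry, one convention is needed: bond orders are Wiberg bond orders in the IAO basis and charges are IAO charges, at B3LYP-D3(BJ)/def2-SVP. The calculation gives a bond order of 0.54 for C8-C1 at the transition state and a bond order of 0.69 for N7-C8. The two bonds of the backbone show a bond order of 1.48 for N7-C3 and a bond order of 1.17 for C3-C1. Counted as progress, C8-C1 has covered 56% of the way to its product bond order, and N7-C8 has covered 41% of the way to its product bond order. As an average, the two forming and breaking bonds have made 48% of their change in bond order on average.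

The charges on the moving carbon can be followed too. The calculation puts a charge of 0.31 e on C8 at the reactant end of the path and a charge of 0.28 e on C8 at the transition state.

Now the energies, with their convention: unless something else is named, an energy here is an electronic energy at ωB97M-V/def2-TZVP on geometries from B3LYP-D3(BJ)/def2-SVP in the gas phase, and a barrier is counted from the minimum at the reactant end of the path. For the height of the saddle point, on this one geometry the barrier in electronic energy above the minimum at the reactant end of the path in the gas phase comes to 47.4 kcal/mol at B3LYP-D3(BJ)/def2-SVP, 48.5 kcal/mol at M06-2X/def2-TZVP and 47.0 kcal/mol at ωB97M-V/def2-TZVP. For the two ends of the path the calculation gives a reaction energy of 2.4 kcal/mol in electronic energy between the minima at the two ends of the path at ωB97M-V/def2-TZVP//B3LYP-D3(BJ)/def2-SVP in the gas phase.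

That leaves the guesses, one at a time. On the forming bond: the blind forecast of 2.05 Å for C8-C1 at the transition state came out 0.14 Å too long, which counts as a hit. On the breaking bond: the forecast of 1.95 Å for N7-C8 came out 0.33 Å too long. On the place of the saddle point along the path: the blind forecast that the transition state would be central holds: the saddle point is central. On the height: the blind forecast of 40.0 kcal/mol for the barrier in electronic energy above the minimum at the reactant end of the path at ωB97M-V/def2-TZVP//B3LYP-D3(BJ)/def2-SVP in the gas phase came out 7.0 kcal/mol too low.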